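`COc1ccc([C:6]2=[C:4](C#N)[C@H:9]3O[C@@H:8]2[CH:3]=[CH:1]3)cc1`

Let us start with what is drawn on the board. A methoxyphenyl group sits on C6 and a cyano group sits on C4, and these two carbons share a double bond. C6 is bonded to the bridgehead C8, and C4 is bonded to the bridgehead C9. An oxygen joins the two bridgeheads, while C1 and C3 share the other double bond between them. The bicycle therefore holds a six-membered carbon ring with one oxygen across it. We write the step as `COc1ccc([C:6]2=[C:4](C#N)[C@H:9]3O[C@@H:8]2[CH:3]=[CH:1]3)cc1>>COc1ccc([C:6]#[C:4]C#N)cc1.o1[cH:9][cH:1][cH:3][cH:8]1`. As drawn, from left to right, this step is a retro-Diels-Alder loss of an alkyne from a 7-oxanorbornadiene to a furan.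

Two bonds break as drawn, C9-C4 and C8-C6. C6-C4, drawn double on the left, is drawn triple on the right. C1-C3 drops to a single bond, while C9-C1 and C3-C8 each rise to a double bond in the furan.

What should we make of this from the structures alone? One would expect the two substituents to end up conjugated through the new triple bond. That conjugation should steady the alkyne product. Against that, two substituted carbons would have to go linear. The forecaster reasoned that furan is a weak diene, so that its adducts with alkynes should sit close to the separated pieces. The forecaster expected the separated products to lie above the reactant in electronic energy. The forecaster argued that this oxygen-bridged skeleton should open more easily than an all-carbon analogue because the furan ring would be regained. The forecaster concluded that the climb should be correspondingly easy.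

Let us put energies on the board. The level is ωB97M-V/def2-TZVP//B3LYP-D3(BJ)/def2-SVP in the gas phase and the energies are given in electronic energy, unless something else is named; a barrier is counted from the reactant at its lowest located minimum. The calculation gives the saddle point a barrier of 40.2 kcal/mol in electronic energy above the reactant at its lowest located minimum at ωB97M-V/def2-TZVP//B3LYP-D3(BJ)/def2-SVP in the gas phase. The blind forecast of 27.0 kcal/mol for the barrier in electronic energy above the reactant at its lowest located minimum at ωB97M-V/def2-TZVP//B3LYP-D3(BJ)/def2-SVP in the gas phase was 13.2 kcal/mol too low.

From where do we count? The path starts from a minimum of its own. On that zero we write a barrier of 40.2 kcal/mol in electronic energy above the minimum at the reactant end of the path at ωB97M-V/def2-TZVP//B3LYP-D3(BJ)/def2-SVP in the gas phase.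

Now we keep the geometries and change the method. On the geometries optimised at B3LYP-D3(BJ)/def2-SVP, the saddle point's and those of the minima on both sides, the barrier in electronic energy above the reactant at its lowest located minimum in the gas phase comes to 33.5 kcal/mol at B3LYP-D3(BJ)/def2-SVP, 32.1 kcal/mol at B3LYP-D3(BJ)/def2-TZVP, 37.5 kcal/mol at M06-2X/6-31G(d), 40.9 kcal/mol at ωB97X-D/def2-SVP and 40.2 kcal/mol at ωB97M-V/def2-TZVP. We can take each method in turn against the one that made the geometries. First, set against B3LYP-D3(BJ)/def2-SVP, B3LYP-D3(BJ)/def2-TZVP//B3LYP-D3(BJ)/def2-SVP lowers the barrier, counted from the reactant at its lowest located minimum, by 1.4 kcal/mol, both in electronic energy in the gas phase. Next, set against B3LYP-D3(BJ)/def2-SVP, M06-2X/6-31G(d)//B3LYP-D3(BJ)/def2-SVP raises the barrier, counted from the reactant at its lowest located minimum, by 4.0 kcal/mol, both in electronic energy in the gas phase. And then, set against B3LYP-D3(BJ)/def2-SVP, ωB97X-D/def2-SVP//B3LYP-D3(BJ)/def2-SVP raises the barrier, counted from the reactant at its lowest located minimum, by 7.4 kcal/mol, both in electronic energy in the gas phase.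

Now we bring in the continuum media, one polar pair and one nonpolar pair of models. Going from the gas phase to a conductor-like polarizable continuum model of acetonitrile at B3LYP-D3(BJ)/def2-SVP, in electronic energy, moves the barrier, counted from the reactant at its lowest located minimum, by 0.7 kcal/mol, which counts as about the same, and going from the gas phase to the SMD (solvation model based on density) continuum model of acetonitrile at B3LYP-D3(BJ)/def2-SVP, in electronic energy, moves the barrier, counted from the reactant at its lowest located minimum, by 0.2 kcal/mol, which counts as about the same. Then going from the gas phase to a conductor-like polarizable continuum model of toluene at B3LYP-D3(BJ)/def2-SVP, in electronic energy, moves the barrier, counted from the reactant at its lowest located minimum, by 0.3 kcal/mol, which counts as about the same, and going from the gas phase to the SMD (solvation model based on density) continuum model of toluene at B3LYP-D3(BJ)/def2-SVP, in electronic energy, moves the barrier, counted from the reactant at its lowest located minimum, by 0.2 kcal/mol, which counts as about the same.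

Where does the step lead? The step carries a reaction energy of 12.8 kcal/mol in electronic energy between the minima at the two ends of the path at ωB97M-V/def2-TZVP//B3LYP-D3(BJ)/def2-SVP in the gas phase. We also have a reaction energy of 7.1 kcal/mol in electronic energy between the minima at the two ends of the path at B3LYP-D3(BJ)/def2-SVP in the gas phase. The separated molecules show a reaction energy of 17.3 kcal/mol in electronic energy between the separate, relaxed molecules of the two sides at ωB97M-V/def2-TZVP//B3LYP-D3(BJ)/def2-SVP in the gas phase. The blind forecast of 4.0 kcal/mol for the reaction energy in electronic energy between the separate, relaxed molecules of the two sides at ωB97M-V/def2-TZVP//B3LYP-D3(BJ)/def2-SVP in the gas phase was 13.3 kcal/mol too low.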